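We begin with what the forecaster could see: the drawn structures, the bonds that change and the level of the calculation, and none of its numbers. Let us put the step on the board as drawn: `C/[N+:9]([CH2-:1])=[CH:3]\[C:7](C)=O.Cl[C:8]#[CH:4]>>C[N:9]1[CH2:1][C:8](Cl)=[CH:4][C@@H:3]1[C:7](C)=O`. The step drawn here, read from left to right, is a 1,3-dipolar cycloaddition of an azomethine ylide to an alkyne. Partner A is `[CH2-:1]/[N+:9](C)=[CH:3]/[C:7](C)=O`, which bears C1, C3, C7 and N9, and partner B is `[CH:4]#[C:8]Cl`, which bears C4 and C8.

Let us read the drawing before anything else. In partner A the nitrogen N9 carries the formal positive charge and stands between two carbons, C1 and C3. C1 is an unsubstituted methylene end with the formal negative charge, and C3 bears one hydrogen and the acetyl group through C7. In partner B the chlorine stands on C8, and C4 carries the hydrogen. The drawing joins C1 to C8 and C3 to C4, and those are the two new bonds. The product is a ring of five atoms with the nitrogen in it, and the chlorine stays on a ring double bond.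

What could somebody with only this drawing say? The forecaster reasoned that C1 would be the more nucleophilic end of partner A. The forecaster expected conjugation with the acetyl group to drain electron density from C3. The forecaster expected the chlorine on C8 to polarize the triple bond. The forecaster expected the C1-C8 contact to be noticeably shorter than the C3-C4 contact at the transition state. The forecaster argued that the C3-C4 contact should stay long because C3 would have to give up that conjugation. The forecaster reasoned that the cost above the complex would lie mainly in bending the linear alkyne and pyramidalizing C1 and C3. The forecaster expected the acetyl group to add somewhat to that cost. The forecaster concluded that a strongly exergonic ring closure should pass through an early transition state with long forming bonds.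

Now we open the calculation and start with the geometry of the saddle point, one forming bond at a time. The optimised structure has a C3-C4 distance of 2.58 Å at the transition state. The forecast of 2.60 Å for C3-C4 is 0.02 Å longer than the calculated value and counts as a hit. For the other forming bond, the same structure shows a C1-C8 distance of 2.34 Å. The forecast of 2.25 Å for C1-C8 is 0.09 Å shorter than the calculated value and counts as a hit. Held side by side, C1-C8 at the transition state, 2.34 Å, is shorter than C3-C4, 2.58 Å. In the finished ring the same two bonds stand at a C3-C4 distance of 1.53 Å at the product end of the path and a C1-C8 distance of 1.51 Å.

We need a convention for the next question: charges are IAO charges and bond orders are Wiberg bond orders in the IAO basis, at B3LYP-D3(BJ)/def2-SVP. How far have the forming bonds come? The structure has a C3-C4 bond order of 0.18 at the transition state and a C1-C8 bond order of 0.24. C3-C4 has made 18% of its change in bond order, and C1-C8 has made 24% of its change in bond order. The two forming bonds have made 21% of their change in bond order on average. The two forming bonds go with a synchronicity of 0.86 at the transition state. Along the path the bonds change in one stage. As to the position of the saddle point, the blind forecast that the transition state would be early holds: the saddle point is early.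

Other bonds also carry orders worth writing down. The same structure has a C4-C8 bond order of 2.58 at the transition state, a C3-C7 bond order of 1.17 and a C1-N9 bond order of 1.41. What happens to the charge between the two partners? Partner A has given up 0.14 e of charge at the transition state, and partner B has taken up 0.14 e of charge at the transition state.

We turn to energies. Unless the sentence names something else, read every energy as free energy (low modes after Grimme, 1 atm) at ωB97M-V/def2-TZVP on geometries from B3LYP-D3(BJ)/def2-SVP in the gas phase and every barrier as measured from the complex of the two partners. For the frontier orbitals, the gap from the HOMO of partner A to the LUMO of partner B at B3LYP-D3(BJ)/def2-SVP, 6.2 eV, and the gap from the HOMO of partner B to the LUMO of partner A at B3LYP-D3(BJ)/def2-SVP, 6.1 eV, are about the same. Next comes what it costs to distort each partner: the electronic distortion energy of partner B at B3LYP-D3(BJ)/def2-SVP in the gas phase, 9.1 kcal/mol, is larger than that of partner A, 5.5 kcal/mol. Opposite that cost stands an electronic interaction energy of -13.1 kcal/mol between the two distorted partners at the transition state at B3LYP-D3(BJ)/def2-SVP in the gas phase. For the whole step the calculation has a reaction energy of -62.9 kcal/mol at ωB97M-V/def2-TZVP//B3LYP-D3(BJ)/def2-SVP in the gas phase, in free energy (low modes after Grimme, 1 atm), between the minima at the two ends of the path. To get there the system has to pass an 11.3 kcal/mol barrier at ωB97M-V/def2-TZVP//B3LYP-D3(BJ)/def2-SVP in the gas phase, in free energy (low modes after Grimme, 1 atm), above the complex of the two partners. The blind forecast of 12.0 kcal/mol for the barrier in free energy (low modes after Grimme, 1 atm) above the complex of the two partners at ωB97M-V/def2-TZVP//B3LYP-D3(BJ)/def2-SVP in the gas phase lies 0.7 kcal/mol over the calculated value and counts as a hit.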